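`c1c[c:6]([N:5]=[N+:9]=[N-:1])[n:4]cn1>>c1c[c:6]2[n:5][n:9][n:1][n:4]2cn1`

`Clc1c[c:6]([N:5]=[N+:9]=[N-:1])[n:4]cn1>>Clc1c[c:6]2[n:5][n:9][n:1][n:4]2cn1`

As drawn, from left to right, either reaction is an azide-tetrazole ring closure.

Both reactions start from the same arrangement: a six-membered pyrimidine ring with two ring nitrogens, bearing an azide chain on C6. N5 is bonded to C6, N9 stands in the centre of the chain and N1 at its end. The ring nitrogen N4 is bonded directly to C6. In each reaction one new bond is drawn, N4-N1, and no bond is drawn as breaking. The reactants carry a formal positive charge on N9 and a formal negative charge on N1; the products carry no formal charges.

The hydrogen member is the plain azidopyrimidine, with a hydrogen on each ring carbon other than C6. The chloro member differs in one group: a chlorine stands in place of the hydrogen on the ring carbon that is bonded to the second ring nitrogen and separated from C6 by one further ring carbon. This carbon is bonded to neither C6 nor N4, and none of its bonds is among those that change, which places the group further off from the reacting atoms.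

Each product is a fused bicycle, in which a five-membered tetrazole ring of four nitrogens and one carbon shares two atoms with the six-membered ring. Its ring atoms are C6, N5, N9, N1 and N4. The product of the chloro member keeps its chlorine.

Both media use one set of geometries, optimised in the gas phase; for either member a barrier is the height above the reactant at its lowest located minimum; two barriers that lie 1.0 kcal/mol or less apart count as too close to call; the kind of energy and the level stay the same throughout: electronic energy, at B3LYP-D3(BJ)/def2-SVP. In the gas phase the calculation gives 21.0 kcal/mol for the hydrogen member and 22.3 kcal/mol for the chloro member; between the two lies a gap of 1.3 kcal/mol, the hydrogen member being the lower. In a conductor-like polarizable continuum model of acetonitrile one finds a barrier of 20.2 kcal/mol for the hydrogen member and of 21.5 kcal/mol for the chloro member: the hydrogen member has the lower barrier, by 1.3 kcal/mol. The hydrogen member's barrier moves by -0.8 kcal/mol from the gas phase to the conductor-like model of acetonitrile, the chloro member's by -0.8 kcal/mol: taken as the chloro member's barrier less the hydrogen member's, the gap is +1.3 kcal/mol before the change and after, the same to the tenth. Among 424 counted pairs that 368 reactions of the class form, a gap moves by 0.3 kcal/mol in the median where a barrier moves by 1.0 kcal/mol (sizes alone), and by 0.5 kcal/mol or less in eight pairs of ten; 82 of the pairs have a gap that is called in the gas phase: in the conductor-like model of acetonitrile the order is kept in 59 of these, turned round in none and too close to call in 23; this pair is among those counted. For a further pair of this class, the gap in the conductor-like model of acetonitrile is estimated as the gap in the gas phase, plus or minus 0.5 kcal/mol in eight cases of ten; against a gap's 0.3 kcal/mol, a barrier's own median move is 1.0 kcal/mol: twice as much or more; the 0.5 kcal/mol comes from the spread of the gaps' moves and says nothing of the error of the continuum model. With 0.0 kcal/mol, the move of this pair's gap lies within the allowance of 0.5 kcal/mol; and the order stands: the lower barrier is the hydrogen member's in the gas phase and in the conductor-like model of acetonitrile.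

How often such an estimate holds was counted on some computed cases of the class; for further cases it may hold less often.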